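The step `CC(=O)N1[CH2:1][CH:6]=[C:2](c2ccccn2)[CH2:3]1>>CC(=O)n1[cH:1][cH:6][c:2](-c2ccccn2)[cH:3]1.[H][H]` starts from a five-membered ring whose nitrogen carries an acetyl group. The two hydrogens that leave, H1 and H3, sit on C1 and C3, the two ring carbons bonded to that nitrogen. C3 is also bonded to C2, which carries the pyridyl group and is joined to C6 by the ring's double bond. C1 is bonded to C6, which carries a hydrogen. As drawn, from left to right, this step is a loss of dihydrogen from a five-membered ring (a 1,4-elimination across the ring).

The drawing fixes the bookkeeping. C1-H1 and C3-H3 break, and H1-H3 forms. C6-C2 drops to a single bond, and C1-C6 and C2-C3 each rise to a double bond in the pyrrole ring of the product. The nitrogen keeps its acetyl group and C2 keeps its pyridyl group.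

Two questions stay open. How high is the barrier of this step, and what is its reaction energy? And how far do these numbers differ from one level to another?

The saddle point and the minima on both sides were optimised at B3LYP-D3(BJ)/def2-SVP, and every other level in this discussion is a single point on those geometries. The setting, unless another is named: electronic energy, B3LYP-D3(BJ)/def2-SVP, the gas phase, with a barrier measured from the reactant at its lowest located minimum. For the geometry's own level, the calculation finds a barrier of 57.9 kcal/mol above the reactant at its lowest located minimum, in electronic energy at B3LYP-D3(BJ)/def2-SVP in the gas phase. The step as a whole comes to a 16.0 kcal/mol reaction energy between the separate, relaxed molecules of the two sides, in electronic energy at B3LYP-D3(BJ)/def2-SVP in the gas phase.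

What happens when the basis set stays and the functional is replaced? The first single point yields a barrier of 57.6 kcal/mol above the reactant at its lowest located minimum, in electronic energy at PBE0-D3(BJ)/def2-SVP//B3LYP-D3(BJ)/def2-SVP in the gas phase. For the step as a whole it yields a 19.6 kcal/mol reaction energy between the separate, relaxed molecules of the two sides, in electronic energy at PBE0-D3(BJ)/def2-SVP//B3LYP-D3(BJ)/def2-SVP in the gas phase. In electronic energy in the gas phase, the change from B3LYP-D3(BJ)/def2-SVP to PBE0-D3(BJ)/def2-SVP//B3LYP-D3(BJ)/def2-SVP moves the barrier, counted from the reactant at its lowest located minimum, by 0.3 kcal/mol: the two values count as about the same.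

The next level has the same basis set and a third functional. Its single point comes out with a barrier of 62.1 kcal/mol above the reactant at its lowest located minimum, in electronic energy at ωB97X-D/def2-SVP//B3LYP-D3(BJ)/def2-SVP in the gas phase. Between the two sides of the step it has a 19.6 kcal/mol reaction energy between the separate, relaxed molecules of the two sides, in electronic energy at ωB97X-D/def2-SVP//B3LYP-D3(BJ)/def2-SVP in the gas phase. In electronic energy in the gas phase, the change from B3LYP-D3(BJ)/def2-SVP to ωB97X-D/def2-SVP//B3LYP-D3(BJ)/def2-SVP raises the barrier, counted from the reactant at its lowest located minimum, by 4.2 kcal/mol.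

The last level keeps that functional and takes another basis set. Here the computed values are a barrier of 62.7 kcal/mol above the reactant at its lowest located minimum, in electronic energy at ωB97X-D/6-311+G(d,p)//B3LYP-D3(BJ)/def2-SVP in the gas phase and a 19.6 kcal/mol reaction energy between the separate, relaxed molecules of the two sides, in electronic energy at ωB97X-D/6-311+G(d,p)//B3LYP-D3(BJ)/def2-SVP in the gas phase. In electronic energy in the gas phase, the change from B3LYP-D3(BJ)/def2-SVP to ωB97X-D/6-311+G(d,p)//B3LYP-D3(BJ)/def2-SVP raises the barrier, counted from the reactant at its lowest located minimum, by 4.8 kcal/mol.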